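I take the drawing as it stands: `C[C:7]#[N+:4][CH-:5]/[C:10](C)=[C:1](/F)[CH3:2]>>C/[CH:7]=[N:4]/[CH:5]=[C:10](/C)[C:1](F)=[CH2:2]`. I read the left side atom by atom. C7 bears a methyl group and a triple bond to N4, and N4 has the formal plus charge. C5 bears one hydrogen and the formal minus charge. C10 bears a methyl group and a double bond to C1. C1 bears the fluorine and C2, a methyl carbon that holds H2. Now the right side. C7 bears the former H2 and its methyl group and has a double bond to N4. C5 has a double bond to C10. C2 is now a methylene end on C1, which still bears the fluorine.

So the hydrogen moves. The H2-C2 bond breaks and the H2-C7 bond forms. C2-C1 rises to a double bond. C10-C5 rises to a double bond. C1-C10 drops to a single bond.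

As drawn, from left to right, this step is a [1,6] shift of hydrogen from a methyl group, cis to the dipole on the far carbon of the vinyl group, to the nitrile carbon of a C-vinyl nitrile ylide, giving a 2-azatriene.

That settles what happens in the drawing. The energy is still open. How high is the saddle point of this hydrogen shift? One saddle point can carry several correct barrier numbers, so how far apart do they stand? What happens to the barrier when a solvent model enters? And where does the step end?

I fix my convention now: the level is ωB97M-V/def2-TZVP//B3LYP-D3(BJ)/def2-SVP in the gas phase, the energies are given in electronic energy and a barrier is counted from the reactant at its lowest located minimum, unless something else is named. For this hydrogen shift, the calculation puts the saddle point at a 15.7 kcal/mol barrier in electronic energy above the reactant at its lowest located minimum at ωB97M-V/def2-TZVP//B3LYP-D3(BJ)/def2-SVP in the gas phase.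

Next I hold the geometries fixed and change only the level. With the saddle point and the minima on both sides kept as optimised at B3LYP-D3(BJ)/def2-SVP, the barrier in electronic energy above the reactant at its lowest located minimum in the gas phase comes to 13.1 kcal/mol at B3LYP-D3(BJ)/def2-SVP, 14.3 kcal/mol at B3LYP-D3(BJ)/def2-TZVP, 13.6 kcal/mol at ωB97X-D/def2-SVP, 15.0 kcal/mol at ωB97X-D/def2-TZVP and 15.7 kcal/mol at ωB97M-V/def2-TZVP.

I measure each of these against the level that made the geometries. I begin with the same functional and the bigger basis set. In electronic energy in the gas phase, the change from B3LYP-D3(BJ)/def2-SVP to B3LYP-D3(BJ)/def2-TZVP//B3LYP-D3(BJ)/def2-SVP raises the barrier, counted from the reactant at its lowest located minimum, by 1.2 kcal/mol. Now I swap the functional and keep the basis set. In electronic energy in the gas phase, the change from B3LYP-D3(BJ)/def2-SVP to ωB97X-D/def2-SVP//B3LYP-D3(BJ)/def2-SVP moves the barrier, counted from the reactant at its lowest located minimum, by 0.5 kcal/mol: the two values count as about the same. Then I change both. In electronic energy in the gas phase, the change from B3LYP-D3(BJ)/def2-SVP to ωB97X-D/def2-TZVP//B3LYP-D3(BJ)/def2-SVP raises the barrier, counted from the reactant at its lowest located minimum, by 1.9 kcal/mol.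

The solvent models come last, and I take one solvent at a time. Going from the gas phase to a conductor-like polarizable continuum model of toluene at B3LYP-D3(BJ)/def2-SVP, in electronic energy, moves the barrier, counted from the reactant at its lowest located minimum, by 0.7 kcal/mol: the two values count as about the same. Going from the gas phase to the SMD (solvation model based on density) continuum model of toluene at B3LYP-D3(BJ)/def2-SVP, in electronic energy, raises the barrier, counted from the reactant at its lowest located minimum, by 1.3 kcal/mol. I turn to the second solvent. Going from the gas phase to a conductor-like polarizable continuum model of acetonitrile at B3LYP-D3(BJ)/def2-SVP, in electronic energy, raises the barrier, counted from the reactant at its lowest located minimum, by 1.3 kcal/mol. Going from the gas phase to the SMD (solvation model based on density) continuum model of acetonitrile at B3LYP-D3(BJ)/def2-SVP, in electronic energy, raises the barrier, counted from the reactant at its lowest located minimum, by 2.0 kcal/mol.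

That leaves the end of the path, the azatriene `C=C(F)/C(C)=C\N=C\C`.

The step has a reaction energy that comes to -17.4 kcal/mol in electronic energy between the minima at the two ends of the path at B3LYP-D3(BJ)/def2-SVP in the gas phase.

It shows a reaction energy that comes to -23.2 kcal/mol in electronic energy between the minima at the two ends of the path at ωB97M-V/def2-TZVP//B3LYP-D3(BJ)/def2-SVP in the gas phase.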